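On seeing the two structures, the forecaster thought of the ring carbon that carries the dimethylamide group. Drawn with labels on the reacting atoms, the step is `CN(C)C(=O)[c:10]1[c:9]([O:8][CH2:2][CH:1]=[CH2:3])cc[cH:4][cH:6]1>>CN(C)C(=O)[C@:10]1([CH2:3][CH:1]=[CH2:2])[C:9](=[O:8])C=C[CH:4]=[CH:6]1`. The step drawn here, read from left to right, is a Claisen-type [3,3]-sigmatropic rearrangement of an allyl vinyl or allyl aryl ether, sulfide or amine.

What has to change can be read off the drawing. The new bond C10-C3 forms and O8-C2 breaks, so the allyl chain parts from the oxygen and arrives on the ring through its other end. Within the chain, C1-C3 drops to a single bond and C2-C1 rises to a double bond. C9-O8 rises to a double bond as well. In the drawn product C10 bears both the dimethylamide group and the chain.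

What should that mean for the position of the transition state? The forecaster reasoned that the product could not tautomerize back to a benzene ring because C10 keeps the amide group. It judged the step to be roughly thermoneutral to endothermic. That should push the transition state toward the centre of the path.

And the barrier? The forecaster reasoned that a boat would cost energy against a chair through torsion and poorer staggered overlap. It expected the amide group to get in the way at the forming bond. It also reasoned that this group would draw electron density away from C10 and leave a poorer terminus for attack on the alkene. Both effects should raise the barrier.

How should the changing bonds look at the saddle point? The forecaster expected the boat to be looser than a chair. It pictured the carbon-oxygen bond well stretched and the new carbon-carbon bond still long. It concluded that the transition state would be central, with breaking and forming both near the middle of their change.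

Now the climb itself. Here the level is ωB97M-V/def2-TZVP//B3LYP-D3(BJ)/def2-SVP in the gas phase, energies are told in electronic energy and a barrier is measured from the minimum at the reactant end of the path, save where something else is named. The transition state computed for this step is a boat. The calculation gives a 42.0 kcal/mol barrier in electronic energy above the minimum at the reactant end of the path at ωB97M-V/def2-TZVP//B3LYP-D3(BJ)/def2-SVP in the gas phase. The blind forecast of 37.0 kcal/mol for the barrier in electronic energy above the minimum at the reactant end of the path at ωB97M-V/def2-TZVP//B3LYP-D3(BJ)/def2-SVP in the gas phase proved 5.0 kcal/mol too low.

Where does the path end? Its far side comes with an 11.7 kcal/mol reaction energy in electronic energy between the minima at the two ends of the path at ωB97M-V/def2-TZVP//B3LYP-D3(BJ)/def2-SVP in the gas phase.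

Does anything stand between the two ends? The path runs in one stage. The saddle point has a single imaginary frequency of 275i cm-1. Of the stretching of the two forming and breaking bonds in the imaginary mode, C10-C3 makes up 57%.

Next, the bond that breaks. The carbon-oxygen bond starts as O8-C2 at 1.44 Å at the reactant end of the path. The optimised saddle geometry holds O8-C2 at 2.33 Å at the transition state. The forecast of 2.10 Å for O8-C2 proved 0.23 Å too short.

Then the bond that forms. The finished bond stands as C10-C3 at 1.58 Å at the product end of the path. The computed saddle geometry has C10-C3 at 2.31 Å at the transition state. The forecast of 2.25 Å for C10-C3 proved 0.06 Å too short, which counts as a hit.

How is the electron count shared out along the way? Charges are IAO charges and bond orders are Wiberg bond orders in the IAO basis, at B3LYP-D3(BJ)/def2-SVP. The oxygen carries O8 with a charge of -0.37 e at the reactant end of the path and then O8 with a charge of -0.49 e at the transition state. The chain end that it parts from shows C2 with a charge of -0.04 e at the reactant end of the path and then C2 with a charge of -0.16 e at the transition state.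

The bonds around the reacting atoms come next. The chain and the oxygen carry a C9-O8 bond order of 1.48, a C2-C1 bond order of 1.58 and a C1-C3 bond order of 1.40. Inside the carbon ring stand a C10-C9 bond order of 1.14, a C6-C10 bond order of 1.27 and a C4-C6 bond order of 1.55.

How far along, then, is the step at its saddle point? The two bonds in question show a C10-C3 bond order of 0.31 and an O8-C2 bond order of 0.19. C10-C3 stands at 34% of its change in bond order. Likewise, O8-C2 stands at 79% of its change in bond order. O8-C2 is further along than C10-C3 at the transition state, with a synchronicity of 0.60 at the transition state. Against the forecaster's guess that both would be near the middle of their change, breaking has gone further and forming less far. The two forming and breaking bonds have made 57% of their change in bond order on average at the transition state. The blind forecast that the transition state would be central holds: the transition state is central.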